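Start with the two molecules as drawn. `CC[C:9](CC)=[C:1]=O` carries two ethyl groups on C9, and C9 is doubly bonded to C1, which is in turn doubly bonded to the oxygen. `CO[C:7]#[CH:3]` has a triple bond between C7 and C3: a methoxy group sits on C7, and C3 carries a hydrogen. So the ethyl groups stand next to the carbonyl carbon C1 on one partner, and the methoxy group stands next to C3 on the other.

In how many ways can these carbons pair up? In two. One way joins C1 to the unsubstituted C3, and C9 to C7: `CC[C:9](CC)=[C:1]=O.CO[C:7]#[CH:3]>>CC[C:9]1(CC)[C:1](=O)[CH:3]=[C:7]1OC`. The other joins C1 to the substituted C7, and C9 to C3: `CC[C:9](CC)=[C:1]=O.CO[C:7]#[CH:3]>>CC[C:9]1(CC)[C:1](=O)[C:7](OC)=[CH:3]1`. Either way two bonds form, C9-C1 drops to a single bond, and the triple bond between C3 and C7 becomes a double bond as drawn. Both products, `CC[C:9]1(CC)[C:1](=O)[CH:3]=[C:7]1OC` and `CC[C:9]1(CC)[CH:3]=[C:7](OC)[C:1]1=O`, are four-membered rings. In the one made through C1-C3, the methoxy-bearing C7 is bonded to C9; in the other, it is bonded to C1. The drawings leave two questions open. What does each transition state look like, and how high is each barrier?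

Begin with the unsubstituted carbon to carbonyl carbon path, where C1 meets C3 and C9 meets C7. Its saddle point has lengths of 2.74 Å for C9-C7 and 1.62 Å for C1-C3 at the transition state of the unsubstituted carbon to carbonyl carbon path. Bond orders are Wiberg bond orders in the IAO basis, at B3LYP-D3(BJ)/def2-SVP. Which of the two new bonds has come further? At the transition state of the unsubstituted carbon to carbonyl carbon path, C1-C3 is further along than C9-C7, and on average the two forming bonds stand at 43% of their change in bond order at the transition state of the unsubstituted carbon to carbonyl carbon path.

The substituted carbon to carbonyl carbon path brings C1 to C7 and C9 to C3. What does its saddle point look like? The optimised structure has lengths of 2.87 Å for C9-C3 and 1.72 Å for C1-C7 at the transition state of the substituted carbon to carbonyl carbon path. Which new bond has come further here? C1-C7 is further along than C9-C3 at the transition state of the substituted carbon to carbonyl carbon path, and on average the two forming bonds stand at 36% of their change in bond order at the transition state of the substituted carbon to carbonyl carbon path.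

How high is each barrier? Both paths start from the same two molecules. The setting, unless another is named: electronic energy, ωB97M-V/def2-TZVP//B3LYP-D3(BJ)/def2-SVP, the gas phase, with a barrier measured from the separated molecules. The calculation finds that from the unsubstituted carbon to carbonyl carbon path to the substituted carbon to carbonyl carbon path the barrier in electronic energy above the separated molecules at ωB97M-V/def2-TZVP//B3LYP-D3(BJ)/def2-SVP in the gas phase goes up by 4.4 kcal/mol, from 21.9 kcal/mol to 26.3 kcal/mol. The unsubstituted carbon to carbonyl carbon path is favoured over the substituted carbon to carbonyl carbon path, of the paths computed.

What sets the two transition states apart? Begin with the bond orders of the forming bonds. The mean share of their change in bond order that the two forming bonds have made at the transition state of the unsubstituted carbon to carbonyl carbon path, 43%, is larger than that at the transition state of the substituted carbon to carbonyl carbon path, 36%.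

Where does each saddle point stand along its own path? The transition state of the unsubstituted carbon to carbonyl carbon path is central, while the transition state of the substituted carbon to carbonyl carbon path is early.

How evenly have the two new bonds progressed on each path? The synchronicity at the transition state of the unsubstituted carbon to carbonyl carbon path, 0.42, and that at the transition state of the substituted carbon to carbonyl carbon path, 0.46, are about the same.

How do the two four-membered rings compare with the starting molecules? The reaction energy in electronic energy between the separate, relaxed molecules of the two sides at ωB97M-V/def2-TZVP//B3LYP-D3(BJ)/def2-SVP in the gas phase on the unsubstituted carbon to carbonyl carbon path, -61.7 kcal/mol, is lower than that on the substituted carbon to carbonyl carbon path, -53.5 kcal/mol.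

One further comparison remains, from the method behind the optimised structures. The barrier in electronic energy above the separated molecules at B3LYP-D3(BJ)/def2-SVP in the gas phase on the unsubstituted carbon to carbonyl carbon path, 14.6 kcal/mol, is lower than that on the substituted carbon to carbonyl carbon path, 19.1 kcal/mol.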